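A: What can be said about this barrier before anything is computed for this molecule? I propose we begin with the drawings alone. The reactant is `CC(=O)[N:1]([NH2:9])[CH:8](C)[C:7](=O)O`, a single molecule, and the products are `[H]/[N:9]=[N+:1](/C(C)=O)[CH-:8]C` and `O=[CH:7]O`.

B: Then name the bonds. Which ones have to go?

A: C8 carries the carboxylic acid carbon C7, and N9 carries H9. C8-C7 breaks. N9-H9 breaks. C7-H9 forms, which turns the departing acid carbon into formic acid. What stays behind is drawn with a positive N1, a negative C8 and a double bond between N9 and N1.

B: One molecule in, two out, with a hydrogen handed from N9 to C7. Is there a set of related reactions to lean on, and what makes them one set?

A: There is such a set.

The members of the class share this much: C7-H9 forms, C8-C7 and N9-H9 break, and C8-N1 changes its bond order, from one reactant molecule, in the RGD1 data set, computed anew at B3LYP-D3(BJ)/def2-SVP. Nothing else is shared by rule. The numbers of the class are counted over 30 of the reactions of this class from the RGD1 data set that we have computed anew, each with a path of our own that joins its two ends.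

B: Before I hear a number from that set, I want to know how good its estimates are. How close do they come when they are tested on the set itself?

A: The convention comes before the energies: unless something else is named, an energy here is an electronic energy at ωB97M-V/def2-TZVP on geometries from B3LYP-D3(BJ)/def2-SVP in the gas phase, and a barrier is counted from the minimum at the reactant end of the path. The test on the set itself yields a mean absolute error of 8.5 kcal/mol for the card's own estimate of the barrier in electronic energy (the median of the other members), each member left out in turn. As a count, for 13% of the members the left-out estimate lies within two kcal/mol of the calculated barrier.

B: Noted. Now the anchor. Where does the middle of the set lie?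

A: The count over the members yields a median barrier of the class of 74.1 kcal/mol in electronic energy above the minimum at the reactant end of the path. Beside it stands a median reaction energy of the class of 33.6 kcal/mol in electronic energy.

B: That is a median, and it includes our case. What does the card say for this reaction once our case is taken out?

A: For our molecule, the class card's estimate of 74.3 kcal/mol for the barrier in electronic energy above the minimum at the reactant end of the path at ωB97M-V/def2-TZVP//B3LYP-D3(BJ)/def2-SVP in the gas phase, made without this reaction, came out 0.3 kcal/mol too high.

B: And the calculation of the case itself?

A: The path for this molecule has a 74.0 kcal/mol barrier in electronic energy above the minimum at the reactant end of the path at ωB97M-V/def2-TZVP//B3LYP-D3(BJ)/def2-SVP in the gas phase. From end to end, the calculation finds a reaction energy of 48.5 kcal/mol in electronic energy between the minima at the two ends of the path at ωB97M-V/def2-TZVP//B3LYP-D3(BJ)/def2-SVP in the gas phase.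

B: Energies done. How do the lengths at the saddle point come out, bond by bond? Start with the new bond to hydrogen.

A: The set has a median C7-H9 length of 1.44 Å at the transition states of the class and a 10th-percentile C7-H9 length of 1.32 Å. For this reaction, the class card's estimate of 1.44 Å for C7-H9 at the transition state, made without this reaction, came out 0.13 Å too long. The optimised saddle point has C7-H9 at 1.31 Å at the transition state.

B: The carbon-carbon bond next.

A: Over the set there is a median C8-C7 length of 2.46 Å at the transition states of the class. Here, the class card's estimate of 2.46 Å for C8-C7 at the transition state, made without this reaction, came out 0.33 Å too long, and the saddle point itself has C8-C7 at 2.13 Å at the transition state.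

B: That leaves the bond from nitrogen to hydrogen.

A: For that bond, the class card's estimate of 1.26 Å for N9-H9 at the transition state, made without this reaction, came out 0.18 Å too short; the structure itself shows N9-H9 at 1.44 Å at the transition state.

B: Three lengths tell me distances. How far along is each of the three bonds, and where on the path does the saddle point sit?

A: One definition is needed here: by bond order is meant the Wiberg bond order in the IAO basis, at B3LYP-D3(BJ)/def2-SVP. On that measure, at the transition state, C7-H9, C8-C7 and N9-H9 are about equally far along, and the saddle point is late.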